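How high is the barrier for the addition of the azide `[N-:5]=[N+:2]=[N:6]c1ccc(Cl)cc1` to the nitroalkene `[CH2:7]=[C:1](C)[N+](=O)[O-]`, which gives `C[C@@]1([N+](=O)[O-])CN(c2ccc(Cl)cc2)N=N1`, and what number does each level of theory give for it?

Two bonds have to be made, N6-C7 and N5-C1, and no bond breaks as drawn. C7-C1 drops to a single bond, and N6-N2 drops to a single bond. The terminal nitrogen N5 thus ends up on C1, the carbon that bears the methyl and nitro groups, and N6, the nitrogen that bears the chlorinated aryl ring, ends up on the methylene end C7. At the saddle point the reacting atoms form a ring of five atoms.

That saddle point and the minima on both sides were optimised at B3LYP-D3(BJ)/def2-SVP; every other level is a single point on those geometries. What barrier and what reaction energy does each level give, and what shift separates it from the level of the optimisation?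

Barriers are counted from the separated molecules; unless something else is named they are given in electronic energy, in the gas phase, at B3LYP-D3(BJ)/def2-SVP. The optimisation level itself yields an 11.6 kcal/mol barrier in electronic energy above the separated molecules at B3LYP-D3(BJ)/def2-SVP in the gas phase. Across the whole step the calculation has a reaction energy of -26.9 kcal/mol in electronic energy between the separate, relaxed molecules of the two sides at B3LYP-D3(BJ)/def2-SVP in the gas phase.

Start with the first single point. It yields an 18.1 kcal/mol barrier in electronic energy above the separated molecules at B3LYP/6-31G(d)//B3LYP-D3(BJ)/def2-SVP in the gas phase. For the whole step it has a reaction energy of -20.6 kcal/mol in electronic energy between the separate, relaxed molecules of the two sides at B3LYP/6-31G(d)//B3LYP-D3(BJ)/def2-SVP in the gas phase. In electronic energy in the gas phase, the change from B3LYP-D3(BJ)/def2-SVP to B3LYP/6-31G(d)//B3LYP-D3(BJ)/def2-SVP raises the barrier, counted from the separated molecules, by 6.5 kcal/mol.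

What comes out when the same structures are taken to PBE0-D3(BJ)/def2-TZVP? This single point yields a 14.7 kcal/mol barrier in electronic energy above the separated molecules at PBE0-D3(BJ)/def2-TZVP//B3LYP-D3(BJ)/def2-SVP in the gas phase. Beside that barrier stands a reaction energy of -29.4 kcal/mol in electronic energy between the separate, relaxed molecules of the two sides at PBE0-D3(BJ)/def2-TZVP//B3LYP-D3(BJ)/def2-SVP in the gas phase. In electronic energy in the gas phase, the change from B3LYP-D3(BJ)/def2-SVP to PBE0-D3(BJ)/def2-TZVP//B3LYP-D3(BJ)/def2-SVP raises the barrier, counted from the separated molecules, by 3.0 kcal/mol.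

And at M06-2X/def2-TZVP? The calculation arrives at a 19.2 kcal/mol barrier in electronic energy above the separated molecules at M06-2X/def2-TZVP//B3LYP-D3(BJ)/def2-SVP in the gas phase. The step as a whole has a reaction energy of -25.9 kcal/mol in electronic energy between the separate, relaxed molecules of the two sides at M06-2X/def2-TZVP//B3LYP-D3(BJ)/def2-SVP in the gas phase. In electronic energy in the gas phase, the change from B3LYP-D3(BJ)/def2-SVP to M06-2X/def2-TZVP//B3LYP-D3(BJ)/def2-SVP raises the barrier, counted from the separated molecules, by 7.6 kcal/mol.

One level remains. Its single point yields a 16.1 kcal/mol barrier in electronic energy above the separated molecules at ωB97X-D/6-311+G(d,p)//B3LYP-D3(BJ)/def2-SVP in the gas phase. Beside that barrier stands a reaction energy of -30.2 kcal/mol in electronic energy between the separate, relaxed molecules of the two sides at ωB97X-D/6-311+G(d,p)//B3LYP-D3(BJ)/def2-SVP in the gas phase. In electronic energy in the gas phase, the change from B3LYP-D3(BJ)/def2-SVP to ωB97X-D/6-311+G(d,p)//B3LYP-D3(BJ)/def2-SVP raises the barrier, counted from the separated molecules, by 4.5 kcal/mol.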